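In `C[C:9]([CH3:8])=[C:2](C)[N-:4][N+:1]#[C:7]c1cc(F)cc(F)c1>>C[C:9](=[CH2:8])/[C:2](C)=[N:4]\[N:1]=[CH:7]\c1cc(F)cc(F)c1`, C7 bears a difluorophenyl group with both fluorines meta to the point of attachment, and its other bond, drawn triple, goes to N1. N1 carries the formal positive charge and its neighbour N4 the formal negative charge. Beyond N4 stands C2, which holds a methyl group and a double bond to C9, and C9 holds two methyl groups, one of them built on C8 and containing H8.

The step drawn here, read from left to right, is a [1,6] shift of hydrogen from a methyl group, cis to the dipole on the far carbon of the vinyl group, to the nitrile carbon of an N-vinyl nitrile imine, giving an azine. This shift is one of two rival steps of this nitrile imine, and this calculation does not show it to beat the other, ring closure to a 4H-pyrazole.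

The chain from C8 to C7 runs through C9, C2, N4 and N1, six atoms counting both ends. H8 passes from C8 to C7: the H8-C8 bond breaks and the H8-C7 bond forms. C8-C9 rises to a double bond, which leaves C8 as a methylene end on C9. C9-C2 drops to a single bond, and C2-N4 rises to a double bond. N1-C7, drawn triple in the reactant, is drawn double in the product, where C7 bears the former H8 beside the difluorophenyl group. Both nitrogens are drawn neutral in the product. As drawn, C9 and N1 stand cis across C2-N4, and the difluorophenyl group stands trans to N4 across N1-C7.

Barriers are told in electronic energy, at B3LYP-D3(BJ)/def2-SVP; a barrier is counted from the reactant at its lowest located minimum; a solvent model enters by single points alone, on the geometries optimised in the gas phase. This step's barrier stands at 23.1 kcal/mol in the gas phase and at 22.9 kcal/mol in a conductor-like polarizable continuum model of toluene; the shift with the change of medium is -0.2 kcal/mol. Taking the 99 counted steps of the class together, the shift of the barrier has -0.3 kcal/mol as its median and -0.5 kcal/mol to -0.1 kcal/mol as the span of eight in ten; this step, itself counted, lies within that span. If a further step of this class is in question, take 0.3 kcal/mol off its barrier in the gas phase to estimate the one in the conductor-like model of toluene, in most cases within 0.2 kcal/mol (so far does the span reach from its median); that margin is on the change of medium alone; with 0.2 kcal/mol of margin on 0.3 kcal/mol, eight cases of ten share the sign of the shift, while its size runs from -0.5 kcal/mol to -0.1 kcal/mol: which way is settled, how far is not. This step's barrier by the rule is 23.1 kcal/mol less 0.3 kcal/mol, which is 22.8 kcal/mol, and the calculation in the conductor-like model of toluene has 22.9 kcal/mol, a distance of 0.1 kcal/mol, inside the margin; had nothing been taken off, 0.2 kcal/mol would lie between the two.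

How often such an estimate holds was counted on some computed cases of the class; for further cases it may hold less often.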